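The ring in which the bonds change has six reacting atoms at the saddle point, and the reaction as drawn names them: `CC[C:6](=[CH2:9])[CH:5]=[O:4].C1[CH:3]=[CH:1]1>>CC[C:6]1=[CH:5][O:4][C@H:1]2C[C@H:3]2[CH2:9]1`. Going round, they are O4, C5, C6 and C9 from the aldehyde, then C3 and C1 from the small ring.

What does each partner bring? The aldehyde `[CH2:9]=[C:6]([CH:5]=[O:4])CC` carries a chain of four atoms with alternating double and single bonds: the carbonyl group of O4 and C5, the single bond C6-C5, and the double bond from C6 to the methylene end, C9. An ethyl group stands on C6 and is no part of the ring of reacting atoms. The other partner, `[CH:1]1=[CH:3]C1`, is cyclopropene, a three-membered ring whose double bond joins C1 and C3 and whose third ring atom is a methylene carbon.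

Which bonds close the ring? Two bonds form. C9-C3 joins the methylene end of the aldehyde to one alkene carbon of cyclopropene, and O4-C1 joins the carbonyl oxygen to the other.

What becomes of the old double bonds? C5-O4 drops to a single bond. C9-C6 drops to a single bond. C3-C1 drops to a single bond. C6-C5 rises to a double bond, the one double bond left in the product.

What stands at the end of the step? The product `CC[C:6]1=[CH:5][O:4][C@H:1]2C[C@H:3]2[CH2:9]1` is a six-membered ring with one oxygen in it, fused at C1 and C3 to the three-membered ring that cyclopropene brought along. O4 now stands on C1, C9 stands on C3, and the ethyl group stays on C6, now a ring carbon of an enol ether. The saddle point of this step has the endo shape.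

How high is the barrier of this step?

Energies are electronic, at B3LYP-D3(BJ)/def2-SVP; the barrier is counted from the complex of the two partners; each number in a solvent rests on single points at the gas-phase geometries and is set against the gas phase; 0.5 kcal/mol or less counts as about the same. The step through the endo saddle point has a barrier of 9.7 kcal/mol in the gas phase.

For acetonitrile, the conductor-like model raises the barrier by 0.3 kcal/mol; SMD raises it by 0.6 kcal/mol: the first counts as about the same as in the gas phase. For toluene, the conductor-like model raises the barrier by 0.2 kcal/mol; SMD raises it by 0.4 kcal/mol: both count as about the same as in the gas phase. In the conductor-like model the barrier comes out about the same in acetonitrile and in toluene: 0.1 kcal/mol apart.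

The charges are IAO charges. The labelled atoms are O4, C5, C6 and C9 of the aldehyde and C1 and C3 of cyclopropene, and at them C9-C3 and O4-C1 form, C5-O4, C9-C6 and C3-C1 drop to single bonds, and C6-C5 rises to a double bond. At the transition state the labelled atoms bear 0.11 e less charge, signs aside, than at the reactant end of the path. Of every 100 steps computed alike whose labelled atoms bear over 0.10 e less charge, signs aside, at the transition state, acetonitrile in the conductor-like model lowers the barrier in 31, leaves it about the same in 36 and raises it in 33: this step is one of the 36 with about the same barrier; in SMD acetonitrile raises this step's barrier.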